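The bonds at stake in `O=C/[CH:2]=[CH:3]/[CH2:7][S:1][C:6]#[N:8]>>O=C[C@@H:2]([N:8]=[C:6]=[S:1])[CH:3]=[CH2:7]` are N8-C2, which forms, and S1-C7, which breaks. As drawn, from left to right, this step is a [3,3]-sigmatropic rearrangement of an allylic cyanate or thiocyanate to an isocyanate or isothiocyanate. Let us read the drawing atom by atom. On the left, S1 carries the cyano group, made of C6 and N8, and is joined to the methylene carbon C7. C7 is joined to C3, and C3-C2 is the double bond, with the aldehyde group on C2. On the right, N8 stands on C2, C6 stands between N8 and S1, and C3 and C7 form a vinyl group on C2. The atoms between our two bonds have to change as well. C6-S1 rises to a double bond, C7-C3 rises to a double bond, C3-C2 drops to a single bond, and N8-C6 goes from triple to double in the drawing.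

Now the saddle point. We have it, with the minima on both sides, optimised at B3LYP-D3(BJ)/def2-SVP in the gas phase. At the saddle point the reacting atoms form a ring of six atoms, and the non-reacting carbonyl group on C2 is s-cis. Every other level on our board is a single point on those same structures. How high is the barrier? How far does the number differ from level to level for this one saddle point? And what does the reaction energy come to? One convention for the board: energies are given in electronic energy at B3LYP-D3(BJ)/def2-SVP in the gas phase, unless something else is named, and a barrier is counted from the reactant at its lowest located minimum.

We take the differences ahead of the barriers, one level after another. We start from the top of our list: in electronic energy in the gas phase, the change from B3LYP-D3(BJ)/def2-SVP to B3LYP/6-31G(d)//B3LYP-D3(BJ)/def2-SVP raises the barrier, counted from the reactant at its lowest located minimum, by 1.9 kcal/mol. For our second single point, in electronic energy in the gas phase, the change from B3LYP-D3(BJ)/def2-SVP to M06-2X/def2-TZVP//B3LYP-D3(BJ)/def2-SVP raises the barrier, counted from the reactant at its lowest located minimum, by 8.5 kcal/mol. For the third, in electronic energy in the gas phase, the change from B3LYP-D3(BJ)/def2-SVP to PBE0-D3(BJ)/def2-TZVP//B3LYP-D3(BJ)/def2-SVP raises the barrier, counted from the reactant at its lowest located minimum, by 5.5 kcal/mol. The last two single points share one functional name and differ in basis set. For the fourth, in electronic energy in the gas phase, the change from B3LYP-D3(BJ)/def2-SVP to ωB97X-D/6-311+G(d,p)//B3LYP-D3(BJ)/def2-SVP raises the barrier, counted from the reactant at its lowest located minimum, by 8.4 kcal/mol. For the fifth, in electronic energy in the gas phase, the change from B3LYP-D3(BJ)/def2-SVP to ωB97X-D/def2-TZVP//B3LYP-D3(BJ)/def2-SVP raises the barrier, counted from the reactant at its lowest located minimum, by 9.8 kcal/mol.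

Now the barriers themselves, starting from the level of the optimisation and keeping the same order. One set of structures, the saddle point and the minima on both sides as optimised at B3LYP-D3(BJ)/def2-SVP, gives a barrier in electronic energy above the reactant at its lowest located minimum in the gas phase of 19.9 kcal/mol at B3LYP-D3(BJ)/def2-SVP, 21.8 kcal/mol at B3LYP/6-31G(d), 28.4 kcal/mol at M06-2X/def2-TZVP, 25.4 kcal/mol at PBE0-D3(BJ)/def2-TZVP, 28.3 kcal/mol at ωB97X-D/6-311+G(d,p) and 29.7 kcal/mol at ωB97X-D/def2-TZVP.

Now the reaction energies, in that order again, from the reactant across to the product with its vinyl group and its new N8-C2 bond. The level of the optimisation carries a -6.7 kcal/mol reaction energy at B3LYP-D3(BJ)/def2-SVP in the gas phase, in electronic energy, between the reactant and the product, each at its lowest located minimum. Next on the board comes a -3.7 kcal/mol reaction energy at B3LYP/6-31G(d)//B3LYP-D3(BJ)/def2-SVP in the gas phase, in electronic energy, between the reactant and the product, each at its lowest located minimum. The calculation then gives a -1.0 kcal/mol reaction energy at M06-2X/def2-TZVP//B3LYP-D3(BJ)/def2-SVP in the gas phase, in electronic energy, between the reactant and the product, each at its lowest located minimum. We write beneath it a -2.5 kcal/mol reaction energy at PBE0-D3(BJ)/def2-TZVP//B3LYP-D3(BJ)/def2-SVP in the gas phase, in electronic energy, between the reactant and the product, each at its lowest located minimum. The pair with the shared functional name closes the list. Its first entry is a -2.3 kcal/mol reaction energy at ωB97X-D/6-311+G(d,p)//B3LYP-D3(BJ)/def2-SVP in the gas phase, in electronic energy, between the reactant and the product, each at its lowest located minimum. Its second entry is a -1.3 kcal/mol reaction energy at ωB97X-D/def2-TZVP//B3LYP-D3(BJ)/def2-SVP in the gas phase, in electronic energy, between the reactant and the product, each at its lowest located minimum.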